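Which way round does this diazo compound add to this alkyne, and how high is the barrier each way?

Good question; let us begin with what the drawings show. One molecule is `C[C:7](c1ccccc1)=[N+:3]=[N-:5]`. Its carbon C7 carries a methyl group and a phenyl group and is double-bonded to N3, and N3 is bonded to the terminal nitrogen N5, which bears no substituent. The other molecule is `FC[C:4]#[CH:9]`. Its triple bond joins C4, which carries the fluoromethyl group, to C9, which carries a hydrogen. The two ends of the chain C7, N3, N5 have to meet the two ends of that triple bond, so two new bonds form.

There are two ways to pair them. On the substituted carbon at carbon path, C7-C4 forms and N5-C9 forms, as drawn here: `C[C:7](c1ccccc1)=[N+:3]=[N-:5].FC[C:4]#[CH:9]>>C[C@:7]1(c2ccccc2)[N:3]=[N:5][CH:9]=[C:4]1CF`. The ring that closes holds C7, N3, N5, C9 and C4, and the product is `C[C@:7]1(c2ccccc2)[N:3]=[N:5][CH:9]=[C:4]1CF`. On the substituted carbon at nitrogen path the pairing is crossed, with C7-C9 and N5-C4 as the new bonds: `C[C:7](c1ccccc1)=[N+:3]=[N-:5].FC[C:4]#[CH:9]>>C[C@@:7]1(c2ccccc2)[N:3]=[N:5][C:4](CF)=[CH:9]1`. That gives `C[C@:7]1(c2ccccc2)[CH:9]=[C:4](CF)[N:5]=[N:3]1`. Each path makes a five-membered ring, and the products differ in where the fluoromethyl group stands. On the substituted carbon at carbon path it stands on the ring carbon bonded to C7, and on the substituted carbon at nitrogen path it stands on the ring carbon bonded to N5. Either way, the triple bond C4-C9 drops to a double bond, and C7-N3 drops to a single bond.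

What might one expect from the structures alone, before any energy is known? The forecaster reasoned that C7 would be the nucleophilic end of the dipole. The forecaster reasoned that the fluoromethyl group would pull mildly on the alkyne and would make C9 the better acceptor for C7. It argued that joining C7 to C4 would put the methyl, the phenyl and the fluoromethyl group in close contact. It thought that both arguments would point the same way. The forecaster expected that the substituted carbon at nitrogen path would have the lower barrier, and it guessed a figure for the gap between the two.

Unless something else is named, an energy here is an electronic energy at ωB97M-V/def2-TZVP on geometries from B3LYP-D3(BJ)/def2-SVP in the gas phase and a barrier is counted from the separated molecules. On the order of the two barriers: the blind forecast that the substituted carbon at nitrogen path would have the lower barrier holds: the barrier in electronic energy above the separated molecules at ωB97M-V/def2-TZVP//B3LYP-D3(BJ)/def2-SVP in the gas phase on the substituted carbon at carbon path, 13.2 kcal/mol, is higher than that on the substituted carbon at nitrogen path, 11.7 kcal/mol. As for the size of the gap, the blind forecast of 2.5 kcal/mol for the gap by which the substituted carbon at nitrogen path would lie below the other, both barriers taken in electronic energy above the separated molecules at ωB97M-V/def2-TZVP//B3LYP-D3(BJ)/def2-SVP in the gas phase, came out 1.0 kcal/mol too large, which counts as a hit. In the calculation, the barrier in electronic energy above the separated molecules at ωB97M-V/def2-TZVP//B3LYP-D3(BJ)/def2-SVP in the gas phase of the substituted carbon at nitrogen path lies 1.5 kcal/mol below that of the substituted carbon at carbon path. The substituted carbon at nitrogen path is favoured over the substituted carbon at carbon path, of the paths computed.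

Now let us look at the transition states themselves. By bond order is meant the Wiberg bond order in the IAO basis, by charge the IAO charge, at B3LYP-D3(BJ)/def2-SVP. In each path the reacting atoms form a ring of five atoms at the transition state. The transition state is early in both paths. Take the substituted carbon at carbon path, where the new bonds are C7-C4 and N5-C9: the calculation gives a synchronicity of 0.98 at the transition state of the substituted carbon at carbon path. At the transition state of the substituted carbon at carbon path, N5-C9 and C7-C4 are about equally far along. Setting the crossed pairing beside it, the synchronicity at the transition state of the substituted carbon at nitrogen path, 0.83, is smaller than that at the transition state of the substituted carbon at carbon path, 0.98.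

What do the two transition states share? The two paths are about the same in the mean share of their change in bond order that the two forming bonds have made and the charge on C7, all at the transition state. A difference appears at the terminal nitrogen: the charge on N5 at the transition state of the substituted carbon at nitrogen path, -0.11 e, is more negative than that at the transition state of the substituted carbon at carbon path, -0.08 e.

With the rings closed, the reaction energy in electronic energy between the separate, relaxed molecules of the two sides at ωB97M-V/def2-TZVP//B3LYP-D3(BJ)/def2-SVP in the gas phase on the substituted carbon at carbon path, -55.4 kcal/mol, and that on the substituted carbon at nitrogen path, -55.4 kcal/mol, are about the same. For a second look at the two barriers, the barrier in electronic energy above the separated molecules at B3LYP-D3(BJ)/def2-SVP in the gas phase on the substituted carbon at carbon path, 10.0 kcal/mol, is higher than that on the substituted carbon at nitrogen path, 8.9 kcal/mol.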